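How do I follow this N-acyl aminimide along its reaction, bond by bond?

Start with the bonds that have to be made and broken, and read them off the reaction as drawn, `COC(=O)C[CH2:8][C:5](=[O:4])[N-:1][N+:2](C)(C)C>>COC(=O)C[CH2:8][N:1]=[C:5]=[O:4].C[N:2](C)C`: C8-N1 forms, C8-C5 breaks and N1-N2 breaks. Take the left side slowly. C5 carries O4, the methylene carbon C8 and N1. N1 bears the formal negative charge, and N2, with its three methyl groups, bears the formal positive charge. Now the right side. C8 is bonded to N1, N1 is doubly bonded to C5, and C5 is doubly bonded to O4, while N2 stands apart in the neutral amine `C[N:2](C)C`. C5-N1 rises to a double bond. Count the neighbours of N1: on the left they are C5 and N2, on the right C5 and C8. C8 starts on C5 and ends on N1, so the chain moves by one atom. The ester group at the other end of the chain is drawn the same on both sides. As drawn, from left to right, this step is a Curtius-type rearrangement of an N-acyl aminimide, the carbon group passing from the acyl carbon to nitrogen as the tertiary amine leaves.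

The drawing leaves the heights and the sequence open, and we take up each question as the path reaches it. For all that comes, energies are given in electronic energy at B3LYP-D3(BJ)/def2-SVP in the gas phase and a barrier is counted from the minimum at the reactant end of the path, unless something else is named. Also, the charges are IAO charges and the bond orders are of Wiberg's kind, in the IAO basis.

Keep your eye on C8, N1 and N2; in the calculation, the point at 1% of the stretch of the path in which the bonds change has an electronic energy at B3LYP-D3(BJ)/def2-SVP in the gas phase of 10.8 kcal/mol above the minimum at the reactant end of the path, with 2.34 Å for C8-N1 (bond order 0.03), 1.57 Å for C8-C5 (0.91), 1.64 Å for N1-N2 (0.84).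

How high is the climb? The calculation puts it at a 35.2 kcal/mol barrier above the minimum at the reactant end of the path, in electronic energy at B3LYP-D3(BJ)/def2-SVP in the gas phase. Beside it stands a 39.7 kcal/mol barrier above the minimum at the reactant end of the path, in electronic energy at ωB97M-V/def2-TZVP//B3LYP-D3(BJ)/def2-SVP in the gas phase.

And where on the way does the transition state lie? The transition state comes at 47% of the stretch of the path in which the bonds change.

How far have the bonds changed at that point? At the transition state the three forming and breaking bonds stand, on average, at 52% of their change in bond order; under 40% counts as early and over 60% as late, so it is central; the per cent of the stretch measures something else, the place on the way.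

How does N1-N2 stand there beside the other two bonds? At the transition state, N1-N2 is further along than C8-N1, and at the transition state, C8-C5 is less advanced than N1-N2.

Now look again at C8, N1 and N2: the point at 97% of the stretch of the path in which the bonds change has an electronic energy at B3LYP-D3(BJ)/def2-SVP in the gas phase of 1.1 kcal/mol below the minimum at the reactant end of the path, with 1.51 Å for C8-N1 (bond order 0.89), 2.09 Å for C8-C5 (0.06), 2.70 Å for N1-N2 (0.01).

At 97% of that stretch the path is not yet at its end: the energy there lies 25.6 kcal/mol above the minimum at the product end of the path. The step has a -26.7 kcal/mol reaction energy between the minima at the two ends of the path, in electronic energy at B3LYP-D3(BJ)/def2-SVP in the gas phase.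

And do the bonds change together or one after the other? Along the path N1-N2 changes before C8-N1. Going through them bond by bond, N1-N2 has made half of its change by 33% of the stretch of the path in which the bonds change, C8-C5 has made half of its change by 47% of that stretch, and C8-N1 has made half of its change by 59% of that stretch.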